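The question is how high the barrier is for `O=[C:4]1[CH2:9][C@@:6](c2cccnc2)(C(F)(F)F)[O:1]1>>O=[C:4]=[O:1].FC(F)(F)[C:6](c1cccnc1)=[CH2:9]` and what its transition state looks like.

On seeing the structures the forecaster reasoned that C6 would be the centre to watch. The step drawn here, read from left to right, is a loss of carbon dioxide from a beta-lactone ([2+2] cycloreversion to an alkene). The reactant `O=[C:4]1[CH2:9][C@@:6](c2cccnc2)(C(F)(F)F)[O:1]1` holds a four-membered ring. O1, C4, C9 and C6 make up that ring. C4 bears the carbonyl oxygen and is bonded to O1 and C9. C6 bears the pyridyl ring and the trifluoromethyl group and is also bonded to O1 and C9. C9 is a methylene end. On the right stand carbon dioxide `O=[C:4]=[O:1]` and the alkene `[CH2:9]=[C:6](c1cccnc1)C(F)(F)F`. C9-C4 and C6-O1 break, while C9-C6 and O1-C4 each rise to a double bond.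

The forecaster reasoned that the pyridyl ring would stabilise positive character at C6. It reasoned that the trifluoromethyl group would work against such character, and it judged that the pyridyl ring would outweigh that effect. The forecaster concluded that C6-O1 should be stretched much further than C9-C4 at the transition state. The forecaster expected the pyridyl ring to bring the barrier down somewhat. It expected the trifluoromethyl group to push the barrier up slightly. The forecaster expected a central transition state because the step should release a great deal of energy; it pictured both breaking bonds partly gone and the new carbon-carbon double bond only partly formed.

Now to the calculation. The level is ωB97M-V/def2-TZVP//B3LYP-D3(BJ)/def2-SVP in the gas phase and the energies are given in electronic energy, unless something else is named; a barrier is counted from the reactant at its lowest located minimum. For the whole step the calculation has a reaction energy in electronic energy between the separate, relaxed molecules of the two sides at ωB97M-V/def2-TZVP//B3LYP-D3(BJ)/def2-SVP in the gas phase that comes to -9.6 kcal/mol.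

How much does the surrounding medium matter for the climb? Going from the gas phase to a conductor-like polarizable continuum model of acetonitrile at B3LYP-D3(BJ)/def2-SVP, in electronic energy, lowers the barrier, counted from the reactant at its lowest located minimum, by 1.6 kcal/mol. Going from the gas phase to a conductor-like polarizable continuum model of toluene at B3LYP-D3(BJ)/def2-SVP, in electronic energy, moves the barrier, counted from the reactant at its lowest located minimum, by 0.8 kcal/mol, which counts as about the same.

The height of the climb itself comes next. With the saddle point and the minima on both sides kept as optimised at B3LYP-D3(BJ)/def2-SVP, the barrier in electronic energy above the reactant at its lowest located minimum in the gas phase comes to 38.2 kcal/mol at B3LYP-D3(BJ)/def2-SVP, 43.5 kcal/mol at PBE0-D3(BJ)/def2-SVP, 46.8 kcal/mol at ωB97X-D/def2-SVP, 44.1 kcal/mol at ωB97X-D/def2-TZVP and 45.0 kcal/mol at ωB97M-V/def2-TZVP. The blind forecast of 36.0 kcal/mol for the barrier in electronic energy above the reactant at its lowest located minimum at ωB97M-V/def2-TZVP//B3LYP-D3(BJ)/def2-SVP in the gas phase came out 9.0 kcal/mol too low.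

The geometry of the two breaking bonds can now be taken one at a time. In the optimised structures the carbon-carbon ring bond appears as C9-C4 at 1.53 Å at the reactant end of the path and then as C9-C4 at 1.78 Å at the transition state. The forecast of 1.85 Å for C9-C4 came out 0.07 Å too long, which counts as a hit. The carbon-oxygen ring bond on the substituted carbon appears as C6-O1 at 1.46 Å at the reactant end of the path and then as C6-O1 at 2.15 Å at the transition state. The forecast of 2.10 Å for C6-O1 came out 0.05 Å too short, which counts as a hit.

What remains is the look of the saddle point as a whole, and for that the bond orders are the measure. The charges are IAO charges and the bond orders are of Wiberg's kind, in the IAO basis, at B3LYP-D3(BJ)/def2-SVP. The two breaking bonds have C9-C4 with a bond order of 0.56 at the transition state and C6-O1 with a bond order of 0.19. On the other two bonds of the ring the calculation has C9-C6 with a bond order of 1.24 and O1-C4 with a bond order of 1.47. C9-C4 has made 40% of its change in bond order, and C6-O1 has made 79% of its change in bond order. At the transition state, C6-O1 is further along than C9-C4. On average the two breaking bonds stand at 60% of their change in bond order at the transition state. The two bonds taken as a pair have a synchronicity of 0.68 at the transition state. Along the path the bonds change in one stage. The blind forecast that the transition state would be central holds: this is a central transition state.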